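`C/[N+:9]([CH2-:3])=[CH:8]/C#N.CO[C:4](C)=[CH2:2]`

The structures as drawn place a cyano group on C8 of the ylide, a methyl group on N9 between C8 and C3, and a methoxy group and a methyl group on C4 of the alkene: `C/[N+:9]([CH2-:3])=[CH:8]/C#N.CO[C:4](C)=[CH2:2]>>CO[C@@:4]1(C)[C@@H:8](C#N)[N:9](C)[CH2:3][CH2:2]1`. As drawn, from left to right, this step is a 1,3-dipolar cycloaddition of an azomethine ylide to an alkene.

The ylide is an open chain of three reacting atoms, C3, N9 and C8. C3 is a methylene end that carries the formal negative charge and two hydrogens. N9 carries the formal positive charge, the methyl group and a double bond to C8. C8 carries one hydrogen and the cyano group, whose carbon-nitrogen triple bond lies outside the reacting atoms. The alkene has two reacting atoms joined by a double bond. C2 is its unsubstituted methylene end, with two hydrogens. C4 is its other end and carries no hydrogen: the methoxy group is bonded to it through oxygen, and the methyl group directly. The labels give the pairing of the ends. C8-C4 forms, joining the carbon with the cyano group to the carbon with the methoxy group, and C3-C2 forms, joining the two methylene ends. C4-C2 and C8-N9 each drop to a single bond. The new ring has five members, C4, C8, N9, C3 and C2. In it N9 is a neutral amine nitrogen that keeps its methyl group, and the formal charges of the ylide are gone. C4 and C8 are now stereocentres, each drawn with one configuration: C4 bears the methoxy and methyl groups, C8 the hydrogen and the cyano group.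

On geometries from B3LYP-D3(BJ)/def2-SVP throughout: electronic energies in the gas phase, with barriers from the separated molecules. This step's numbers are for its endo transition state. Endo and exo go by the alkene's methyl group here, and not by its ether group. The barrier of this step: 5.1 kcal/mol at B3LYP-D3(BJ)/def2-SVP; 10.0 kcal/mol at ωB97M-V/def2-TZVP; the move, +4.9 kcal/mol. In its class, 61 steps computed alike, the same change comes to +3.5 kcal/mol in the median and to between +2.9 kcal/mol and +4.7 kcal/mol in eight of ten: this step lies over the upper end of that span. Add the class's median to a barrier at B3LYP-D3(BJ)/def2-SVP: in eight of ten or more of these steps the sum lay within 1.2 kcal/mol of the barrier at ωB97M-V/def2-TZVP; on a next step of the class allow for as much. For this step the sum did not come within the allowance: 8.6 kcal/mol, 1.4 kcal/mol from its barrier at ωB97M-V/def2-TZVP; without the median added the miss is 4.9 kcal/mol; this step is itself among the 61 steps counted.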